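On seeing `CO/[CH:3]=[CH:6]/[CH:9]=[CH2:7].O=C1C[C:4](=[CH2:8])C(=O)O1>>CO[C@H:3]1[CH:6]=[CH:9][CH2:7][CH2:8][C@@:4]12CC(=O)OC2=O` the forecaster reasoned that the methoxy group on C3 would push electron density through the diene to the remote terminus, C7. As drawn, from left to right, this step is a Diels-Alder reaction. Partner A is `[CH2:7]=[CH:9]/[CH:6]=[CH:3]/OC`, which bears C3, C6, C7 and C9, and partner B is `[CH2:8]=[C:4]1CC(=O)OC1=O`, which bears C4 and C8. Partner A carries the methoxy group on C3, at one end of its four-carbon chain, and C7 is the methylene carbon at the other end. Partner B holds C4 in a five-membered ring with two carbonyl groups, and C8 is the methylene carbon joined to C4 by a double bond. Two bonds form, C7-C8 and C3-C4, and a six-membered ring closes. In the same step C9-C6 rises to a double bond, while C7-C9, C6-C3 and C8-C4 each drop to a single bond.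

The forecaster judged C7 to be the most nucleophilic carbon of the diene. It reasoned that C8 should be the most electrophilic carbon of partner B because the two carbonyl groups would draw density from it through the double bond, a partly mistaken premise, since only the carbonyl group attached to C4 is conjugated with that bond. The forecaster concluded that C7 should pair with C8 strongly and C3 with C4 weakly. It argued that C3-C4 should lag on two counts: a fully substituted C4 and the polarization of the partners. The forecaster expected C7-C8 to be well advanced at the transition state and C3-C4 to remain long. The forecaster argued that a strongly donating diene and a strongly accepting dienophile should hold the barrier down. It reasoned that a quite exothermic reaction should pass through an early transition state.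

The computed path is the exo one, and the path has a single stage. What follows is electronic energy at PBE0-D3(BJ)/def2-SVP on geometries from B3LYP-D3(BJ)/def2-SVP in the gas phase wherever nothing else is named, with each barrier counted from the separated molecules. Among the frontier orbitals of the separated molecules stand the HOMO of partner A at -5.7 eV at B3LYP-D3(BJ)/def2-SVP and the LUMO of partner B at -2.3 eV at B3LYP-D3(BJ)/def2-SVP. The gap from the HOMO of partner B to the LUMO of partner A at B3LYP-D3(BJ)/def2-SVP, 7.5 eV, is larger than the gap from the HOMO of partner A to the LUMO of partner B at B3LYP-D3(BJ)/def2-SVP, 3.4 eV.

The optimised saddle point has C7-C8 at 2.03 Å at the transition state. The forecast of 2.05 Å for C7-C8 came out 0.02 Å too long, which counts as a hit. At the other end of the diene the structure has C3-C4 at 2.74 Å. The forecast of 2.80 Å for C3-C4 came out 0.06 Å too long, which counts as a hit. For comparison, the calculation places C7-C8 at 1.53 Å at the product end of the path and C3-C4 at 1.56 Å.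

Bending the partners into the saddle-point geometry takes an electronic distortion energy of partner A of 18.1 kcal/mol at B3LYP-D3(BJ)/def2-SVP in the gas phase. Alongside it stands an electronic distortion energy of partner B of 10.7 kcal/mol at B3LYP-D3(BJ)/def2-SVP in the gas phase. Against this distortion stands an electronic interaction energy of -25.3 kcal/mol between the two distorted partners at the transition state at B3LYP-D3(BJ)/def2-SVP in the gas phase. The charges are IAO charges and the bond orders are of Wiberg's kind, in the IAO basis, at B3LYP-D3(BJ)/def2-SVP. At the saddle point, partner A has given up 0.26 e of charge at the transition state, and partner B has taken up 0.26 e of charge at the transition state.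

The climb comes out as a 3.6 kcal/mol barrier in electronic energy above the separated molecules at B3LYP-D3(BJ)/def2-SVP in the gas phase. The same saddle point stands at a 2.3 kcal/mol barrier in electronic energy above the separated molecules at PBE0-D3(BJ)/def2-SVP//B3LYP-D3(BJ)/def2-SVP in the gas phase. The blind forecast of 13.0 kcal/mol for the barrier in electronic energy above the separated molecules at PBE0-D3(BJ)/def2-SVP//B3LYP-D3(BJ)/def2-SVP in the gas phase came out 10.7 kcal/mol too high. Over the whole step the calculation gives a -51.9 kcal/mol reaction energy in electronic energy between the separate, relaxed molecules of the two sides at PBE0-D3(BJ)/def2-SVP//B3LYP-D3(BJ)/def2-SVP in the gas phase.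

How far have the bonds come at the saddle point? The two new contacts carry C7-C8 with a bond order of 0.49 at the transition state and C3-C4 with a bond order of 0.14. The chain of partner A shows C9-C6 with a bond order of 1.38, C7-C9 with a bond order of 1.42 and C6-C3 with a bond order of 1.47. Partner B shows C8-C4 with a bond order of 1.40. C7-C8 has covered 48% of the way to its product bond order, and C3-C4 has covered 15% of the way to its product bond order. On average the two forming bonds stand at 31% of their change in bond order. The blind forecast that the transition state would be early holds: this is an early transition state. With the geometries unchanged, a better level, ωB97M-V/def2-TZVP, gives this step a barrier of 12.0 kcal/mol and a reaction energy of -44.8 kcal/mol.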